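`Br[C:6]#[N+:4][O-:8].N#CC[N:1]=[CH2:5]>>N#CC[N:1]1[C:6](Br)=[N:4][O:8][CH2:5]1`

`Br[C:6]#[N+:4][O-:8].FC(F)(F)[N:1]=[CH2:5]>>FC(F)(F)[N:1]1[C:6](Br)=[N:4][O:8][CH2:5]1`

The two reactions drawn here belong to one class: read from left to right, each is a 1,3-dipolar cycloaddition of a nitrile oxide to an imine.

The cyanomethyl member and the trifluoromethyl member differ at one place: the group on N1 of the imine. In the cyanomethyl member, N1 carries a methylene carbon bearing a cyano group; in the trifluoromethyl member, it carries a carbon with three fluorines. The partner in both is bromonitrile oxide, a chain of bromine, C6, N4 and O8, with a positive formal charge on N4 and a negative one on O8. The imine has a double bond between N1 and C5, and C5 is a methylene end. In both members two bonds form: C6-N1 and O8-C5. No bond is drawn as breaking. C6-N4 drops from a triple to a double bond, and N1-C5 drops to a single bond. The changed group sits directly on N1, an atom that gains a bond, and its own bonds stay as drawn. Each product is a neutral five-membered ring, running N1, C6, N4, O8, C5 and back to N1, with bromine still on C6.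

One set of geometries, from B3LYP-D3(BJ)/def2-SVP, serves both kinds of energy, and the harmonic frequencies come from there too; the numbers compared are barriers at B3LYP-D3(BJ)/def2-SVP in the gas phase; a gap is called only where it is larger than 1.0 kcal/mol; for either member a barrier is the height above the separated molecules; for the free energies every molecule counts as an ideal gas at 1 atm and 298.15 K; at the saddle point the two molecules move as one: of two molecules' translation and rotation only one molecule's is left, and the free energy counts that loss where the electronic energy does not.

In electronic energy the calculation gives 6.5 kcal/mol for the cyanomethyl member and 5.3 kcal/mol for the trifluoromethyl member; the gap is 1.2 kcal/mol, and the lower barrier is the trifluoromethyl member's.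

In free energy the barrier is 18.8 kcal/mol for the cyanomethyl member and 18.1 kcal/mol for the trifluoromethyl member: the two lie 0.7 kcal/mol apart, too close to call.

The change from electronic energy to free energy moves the cyanomethyl member's barrier by +12.3 kcal/mol and the trifluoromethyl member's by +12.8 kcal/mol; the gap, the trifluoromethyl member's barrier less the cyanomethyl member's, goes from -1.2 kcal/mol to -0.7 kcal/mol: a move of 0.5 kcal/mol.

Among 70 counted pairs that 61 reactions of the class form, the same change of the kind of energy moves a barrier by 13.1 kcal/mol in the median and a pair's gap by 0.8 kcal/mol, sizes without sign; eight of ten gaps move by 1.5 kcal/mol or less; where the gap is called in electronic energy, in 59 pairs, the order holds in free energy in 46, turns in none and is too close to call in 13; the count takes in this pair too.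

Where a further pair of the class comes in, what the gap is in electronic energy serves as the estimate in free energy, and eight of ten stay within 1.5 kcal/mol of that; the barriers themselves move at least twice as far: 13.1 kcal/mol in the median against 0.8 kcal/mol; these numbers leave aside how near the harmonic treatment comes to the truth.

The gap of this pair moves by 0.5 kcal/mol, which lies within the 1.5 kcal/mol that covers eight cases of ten; the trifluoromethyl member has the lower barrier in electronic energy; in free energy the two are too close to call.

How often such an estimate holds was counted on some computed cases of the class; for further cases it may hold less often.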